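`COc1ccc([C:7]2=[CH:9][CH2:2][CH2:5]2)cc1>>COc1ccc([C:7]([CH:9]=[CH2:2])=[CH2:5])cc1`

`O=C(C(F)(F)F)[C:7]1=[CH:9][CH2:2][CH2:5]1>>O=C(C(F)(F)F)[C:7]([CH:9]=[CH2:2])=[CH2:5]`

Each of the two reactions drawn here, read from left to right, is an electrocyclic ring opening of a cyclobutene.

Both reactions start from the same four-membered carbocycle, which holds one double bond and carries one substituent. Its atoms bear the same labels in the 4-methoxyphenyl member and the trifluoroacetyl member. C7 and C9 are the alkene carbons, C7 bearing the substituent and C9 one hydrogen; C2 and C5 are the two methylene carbons, with C2 attached to C9 and C5 attached to C7. In both members C2-C5 breaks, and no bond forms between atoms that were unbonded. C2-C9 rises to a double bond, C7-C5 rises to a double bond, and C9-C7 drops to a single bond. The one group that is changed is the substituent on C7, an atom of the reacting set and a direct neighbour of C5, one end of the breaking bond. In the 4-methoxyphenyl member this group is a benzene ring with a methoxy group para to its link to C7; in the trifluoroacetyl member it is a carbonyl carbon that joins C7 to a trifluoromethyl group. Each product is an open-chain butadiene with the sequence C5, C7, C9, C2, methylene ends at C2 and C5, and the group on the inner carbon C7.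

The level and the medium stay the same throughout: B3LYP-D3(BJ)/def2-SVP, in the gas phase; each structure is optimised at B3LYP-D3(BJ)/def2-SVP, and the harmonic frequencies are computed on it at the same level; a barrier means, for both members, the height above the reactant at its lowest located minimum; no lower barrier is named where the two lie within 1.0 kcal/mol; a zero-point-corrected energy holds the electronic energy and the zero-point energy of the harmonic vibrations.

The 4-methoxyphenyl member's barrier stands at 35.6 kcal/mol and the trifluoroacetyl member's at 34.1 kcal/mol in electronic energy; the gap is 1.5 kcal/mol, and the lower barrier is the trifluoroacetyl member's.

In the zero-point-corrected energy, the 4-methoxyphenyl member has a barrier of 33.7 kcal/mol and the trifluoroacetyl member one of 32.4 kcal/mol; the trifluoroacetyl member's is the lower by 1.3 kcal/mol.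

The 4-methoxyphenyl member's barrier moves by -1.9 kcal/mol from electronic energy to the zero-point-corrected energy, the trifluoroacetyl member's by -1.7 kcal/mol: the gap (the trifluoroacetyl member's barrier less the 4-methoxyphenyl member's) goes from -1.5 kcal/mol to -1.3 kcal/mol and so moves by 0.2 kcal/mol.

Among 177 counted pairs that 120 reactions of the class form, the sizes of the moves have these medians: 1.8 kcal/mol for a barrier, 0.1 kcal/mol for a gap; for eight of ten gaps the move is 0.3 kcal/mol or less; where the gap is called in electronic energy, in 110 pairs, the order holds in the zero-point-corrected energy in 109, turns in none and is too close to call in 1; this pair is one of those counted.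

If a further pair of this class is in question, the estimate of the gap in the zero-point-corrected energy is the gap in electronic energy, to within 0.3 kcal/mol in eight cases of ten; a barrier by itself moves by 1.8 kcal/mol in the median, at least twice as far as a gap (0.1 kcal/mol); the 0.3 kcal/mol comes from the spread of the gaps' moves and says nothing of the error of the harmonic treatment.

Worked on this pair: a move of 0.2 kcal/mol, within the allowance of 0.3 kcal/mol; the order of the two holds, with the trifluoroacetyl member the lower in electronic energy as in the zero-point-corrected energy.

How often such an estimate holds was counted on some computed cases of the class; for further cases it may hold less often.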